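Faced with `FC(F)(F)c1ccc([C@H:6]([F:1])[CH2:8][SiH3:4])cc1>>[F:1][SiH3:4].FC(F)(F)c1ccc([CH:6]=[CH2:8])cc1`, the forecaster thought that silicon must itself act as the electrophile, since nothing else was present to pull fluoride off C6.

The step drawn here, read from left to right, is a four-centre beta-elimination of a 2-substituted ethylsilane.

Let us read the drawing slowly, as colleagues at a board do. C6 carries F1 and the aryl ring with its para trifluoromethyl group. C8, its neighbour, carries the silyl group built on Si4. On our list Si4-F1 forms, Si4-C8 and C6-F1 break, and C8-C6 rises to a double bond.

Now we retrace the forecast. The forecaster pictured fluorine bridging from C6 to silicon while the silicon-carbon bond lengthened. It reasoned that the strong silicon-fluorine bond would drive the step and make it exergonic. The forecaster argued that stretching the carbon-fluorine bond would be costly. It judged that the favourable driving force would leave that cost in place. The forecaster expected the trifluoromethyl group to raise the barrier somewhat by pulling electron density out of the ring. An exergonic step should have no late transition state, the forecaster concluded. It reasoned that fluorine must already be well across before silicon could begin to release C8. The forecaster concluded that the transition state would be central. It expected C6-F1 to stretch further than Si4-C8.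

We leave those expectations on the left of the board and turn to the calculation. What do the optimised structures say about the bonds on our list? We take our time over each one.

We begin with the silicon-carbon bond, where the calculation has Si4-C8 measuring 1.90 Å at the reactant end of the path and then Si4-C8 measuring 2.07 Å at the transition state. The forecast of 2.15 Å for Si4-C8 came out 0.08 Å too long, which counts as a hit.

We move to the carbon-fluorine bond, with C6-F1 measuring 1.39 Å at the reactant end of the path and then C6-F1 measuring 1.92 Å at the transition state. The forecast of 1.95 Å for C6-F1 came out 0.03 Å too long, which counts as a hit.

On the silicon-fluorine side we have Si4-F1 measuring 1.88 Å and then Si4-F1 measuring 1.64 Å at the product end of the path.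

Lengths alone leave our next question open: how far has each bond travelled at the top of the path? By bond order is meant the Wiberg bond order in the IAO basis, by charge the IAO charge, at B3LYP-D3(BJ)/def2-SVP. We write down a bond order of 0.35 for Si4-F1 at the transition state, a bond order of 0.58 for Si4-C8 and a bond order of 0.30 for C6-F1. The carbon-carbon bond carries a bond order of 1.28 for C8-C6. Now we set each bond against its own end point. Si4-F1 has covered 49% of the way to its product bond order. Beside it, Si4-C8 has covered 37% of the way to its product bond order, and C6-F1 has covered 66% of the way to its product bond order. Across the board, the three forming and breaking bonds have made 50% of their change in bond order on average. The blind forecast that the transition state would be central holds: the saddle point is central.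

We can add to that picture of the saddle point. The bond order of Si4-C8 at the transition state, 0.58, is larger than that of C6-F1, 0.30, and along the path Si4-C8 lags behind C6-F1. As for the shape of the whole journey, the path runs in one stage.

What do the atoms themselves carry? On fluorine we have -0.33 e on F1 at the reactant end of the path and then -0.51 e on F1 at the transition state. Silicon stands at 0.62 e on Si4 at the reactant end of the path and then 0.78 e on Si4 at the transition state.

That leaves the energy, which we have kept for the end of the board. Barriers are counted from the minimum at the reactant end of the path; unless something else is named they are given in free energy (low modes after Grimme, 1 M), in the gas phase, at ωB97M-V/def2-TZVP//B3LYP-D3(BJ)/def2-SVP. For the step as a whole we have a reaction energy in free energy (low modes after Grimme, 1 M) between the minima at the two ends of the path at ωB97M-V/def2-TZVP//B3LYP-D3(BJ)/def2-SVP in the gas phase that comes to -21.6 kcal/mol.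

Now the climb itself, method by method. In the calculation, on the geometries optimised at B3LYP-D3(BJ)/def2-SVP, the saddle point's and those of the minima on both sides, the barrier in free energy (low modes after Grimme, 1 M) above the minimum at the reactant end of the path in the gas phase comes to 31.6 kcal/mol at B3LYP-D3(BJ)/def2-SVP, 29.9 kcal/mol at B3LYP-D3(BJ)/6-31G(d), 36.2 kcal/mol at M06-2X/6-311+G(d,p), 36.1 kcal/mol at ωB97X-D/def2-SVP and 29.7 kcal/mol at ωB97M-V/def2-TZVP. The blind forecast of 28.0 kcal/mol for the barrier in free energy (low modes after Grimme, 1 M) above the minimum at the reactant end of the path at ωB97M-V/def2-TZVP//B3LYP-D3(BJ)/def2-SVP in the gas phase came out 1.7 kcal/mol too low, which counts as a hit.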